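In `O=[C:1]=[CH2:8].N#C[C:5]#[CH:6]>>N#C[C:5]1=[CH:6][CH2:8][C:1]1=O`, the reacting atoms of the ketene are its central carbon C1, which carries a doubly bonded oxygen, and its methylene end C8, which carries two hydrogens; those of the alkyne are C5, which carries a cyano group, and the terminal carbon C6, which carries one hydrogen. As drawn, from left to right, this step is a [2+2] cycloaddition of a ketene with an alkyne to a cyclobutenone. The left side holds two open-chain molecules, and the right side holds one molecule, whose ring consists of four carbons. Two bonds are new on the product side: C8-C6, between the methylene end and the terminal alkyne carbon, and C1-C5, between the central ketene carbon and the carbon bearing the cyano group. No bond is gone outright: C8-C1, drawn double in the ketene, drops to a single bond, and C5-C6, drawn triple in the alkyne, drops to a double bond. In the product, the cyano group on C5 stands on the ring double bond, next to the carbonyl carbon C1. By reaction energy is meant the difference between the separate, relaxed molecules of the two sides; one set of geometries, optimised at B3LYP-D3(BJ)/def2-SVP, serves both levels; all energies are electronic energies in the gas phase. The reaction energy of this step is -36.6 kcal/mol at B3LYP/def2-SVP, -40.2 kcal/mol at B3LYP-D3(BJ)/def2-SVP, a shift of -3.6 kcal/mol. Over 76 counted steps of this class, the median shift is -5.5 kcal/mol and eight of ten fall between -7.5 kcal/mol and -4.1 kcal/mol; among those counted, this step lies over that span. On a further step of the class, the estimate of the reaction energy at B3LYP-D3(BJ)/def2-SVP is the value at B3LYP/def2-SVP less 5.5 kcal/mol; the margin is 2.0 kcal/mol (how far the span above reaches from its median); such a margin covers the move from one level to the other and says nothing of the error left at the second. On this step: -36.6 kcal/mol less 5.5 kcal/mol gives -42.1 kcal/mol, against -40.2 kcal/mol at B3LYP-D3(BJ)/def2-SVP, a gap of 1.9 kcal/mol, inside the margin; a step beyond the span's end nearer the median can still lie inside the margin, which is the span's longer side.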